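`CC/[CH:2]=[C:8](\Cl)[C:6](=[OH+])[CH:1]=[CH2:3]`

An ethyl group sits on C2 and a chlorine on C8 in the reaction as drawn, `CC/[CH:2]=[C:8](\Cl)[C:6](=[OH+])[CH:1]=[CH2:3]>>CC[C@@H:2]1[CH2:3][CH+:1][C:6](O)=[C:8]1Cl`. As drawn, from left to right, this step is a Nazarov cyclisation.

The reactant, `CC/[CH:2]=[C:8](\Cl)[C:6](=[OH+])[CH:1]=[CH2:3]`, is an open cation. Its reacting atoms form a chain of five carbons, in the order C2, C8, C6, C1, C3, with C6 in the middle. C6 carries a protonated oxygen, and the positive charge is drawn on that oxygen. A carbon-carbon double bond stands on each side of C6. On one side, C6 is joined to C8, which bears the chlorine and is doubly bonded to C2. C2 bears the ethyl group and one hydrogen. On the other side, C6 is joined to C1, which bears one hydrogen and is doubly bonded to C3. C3 is a methylene end with two hydrogens.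

The two ends of the chain are the atoms that meet. C3-C2 forms, and this new bond closes a ring of five carbons. C3-C1 drops to a single bond. C8-C2 drops to a single bond as well.

In the product, `CC[C@@H:2]1[CH2:3][CH+:1][C:6](O)=[C:8]1Cl`, C2 is a ring carbon with a defined configuration, bearing the ethyl group and its hydrogen. C3 is now a ring methylene. The positive charge is drawn on C1, which bears one hydrogen. The oxygen on C6 is now a hydroxyl group. C8 still bears the chlorine, and a double bond joins it to C6.

On geometries from B3LYP-D3(BJ)/def2-SVP throughout: electronic energies in the gas phase, with barriers from the reactant at its lowest located minimum.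

This step's barrier is 20.1 kcal/mol at M06-2X/def2-TZVP and 20.0 kcal/mol at ωB97M-V/def2-TZVP: it moves by -0.1 kcal/mol.

The 133 steps of its class computed alike show -0.7 kcal/mol in the median for that change, eight of ten between -1.4 kcal/mol and -0.2 kcal/mol: this step lies over the upper end of that span.

Add the class's median to a barrier at M06-2X/def2-TZVP: in eight of ten or more of these steps the sum lay within 0.7 kcal/mol of the barrier at ωB97M-V/def2-TZVP; on a next step of the class allow for as much.

For this step the sum is 19.4 kcal/mol and the barrier at ωB97M-V/def2-TZVP 20.0 kcal/mol: 0.6 kcal/mol apart, within the allowance; that allowance is the span's longer side: a step can lie beyond the nearer end of the span and within the allowance; taken as it is, the barrier at M06-2X/def2-TZVP misses that at ωB97M-V/def2-TZVP by 0.1 kcal/mol; this step is one of the 133 steps counted.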